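On seeing the two structures, the forecaster thought of an alkene pushed unaided into the carbon-nitrogen bond of a formamide. The molecules are `C[NH:2][CH:5]=O` and `C/[CH:7]=[CH:6]/C`, and the product is `C[NH:2][C@@H:6](C)[C@H:7](C)[CH:5]=O`. As drawn, C5-C7 forms, N2-C6 forms and N2-C5 breaks, and the reacting atoms C5, C7, C6 and N2 make up a ring of four atoms at the transition state.

The forecaster reasoned that no acid, metal or solvent would assist the change. It reasoned that the bond between nitrogen and the formyl carbon should be hard to break, since the lone pair on nitrogen was thought to be shared with the carbonyl group. Giving up that sharing and the alkene pi bond within a four-centre arrangement was expected to be costly, and the barrier was expected to be very high. On geometry, the forecaster argued that the formyl carbon would attract electron density from the alkene carbon. Both new bonds were expected to be partly made and still stretched beyond their final lengths. The forecaster judged that the overall change should be roughly thermoneutral, so the transition state was expected to lie in the middle of the path.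

To name the fragments for what follows, partner A is `C[NH:2][CH:5]=O`, which bears N2 and C5, and partner B is `C/[CH:7]=[CH:6]/C`, which bears C6 and C7. The geometry comes first. The optimised saddle point has C5-C7 at 1.93 Å at the transition state, against C5-C7 at 1.52 Å at the product end of the path. On this carbon-carbon distance, the blind forecast of 2.10 Å for C5-C7 at the transition state is 0.17 Å longer than the calculated value. The contact from nitrogen to the alkene appears with N2-C6 at 2.02 Å, and the finished bond is N2-C6 at 1.46 Å at the product end of the path. The blind forecast of 2.05 Å for N2-C6 at the transition state is 0.03 Å longer than the calculated value and counts as a hit. The amide bond that has to open starts with N2-C5 at 1.36 Å at the reactant end of the path and is found with N2-C5 at 1.57 Å at the transition state.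

How far each bond has changed is a question of bond order, and a definition is needed: by bond order is meant the Wiberg bond order in the IAO basis, by charge the IAO charge, at B3LYP-D3(BJ)/def2-SVP. By that measure C5-C7 has covered 49% of the way to its product bond order at the transition state, and N2-C6 has covered 39% of the way to its product bond order. For the bond that opens, N2-C5 has covered 36% of the way to its product bond order. The alkene bond itself shows a bond order of 1.26 for C7-C6. As for the path, the path runs in one stage, with a synchronicity of 0.90 at the transition state. Over the set, the three forming and breaking bonds have made 41% of their change in bond order on average at the transition state. Regarding the place of the saddle point along the path, the blind forecast that the transition state would be central holds: this is a central transition state.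

The cost of reaching this geometry remains, and the convention is this: what follows is electronic energy at ωB97M-V/def2-TZVP on geometries from B3LYP-D3(BJ)/def2-SVP in the gas phase wherever nothing else is named, with each barrier counted from the separated molecules. A split of the barrier into fragment terms is available at the level of the geometry: the 31.9 kcal/mol of electronic energy to distort partner A, the 13.8 kcal/mol of electronic energy to distort partner B and the electronic interaction energy of 8.6 kcal/mol between them add up to the barrier of 54.3 kcal/mol in electronic energy above the separated molecules at B3LYP-D3(BJ)/def2-SVP in the gas phase. Between the two fragments, the electronic distortion energy of partner B at B3LYP-D3(BJ)/def2-SVP in the gas phase, 13.8 kcal/mol, is smaller than that of partner A, 31.9 kcal/mol. A second functional yields a barrier in electronic energy above the separated molecules at M06-2X/def2-TZVP//B3LYP-D3(BJ)/def2-SVP in the gas phase that comes to 58.9 kcal/mol. The reference value of this discussion is a barrier in electronic energy above the separated molecules at ωB97M-V/def2-TZVP//B3LYP-D3(BJ)/def2-SVP in the gas phase that comes to 58.1 kcal/mol. Set against that figure, the blind forecast of 62.0 kcal/mol for the barrier in electronic energy above the separated molecules at ωB97M-V/def2-TZVP//B3LYP-D3(BJ)/def2-SVP in the gas phase lies 3.9 kcal/mol over the calculated value.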